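`Fc1c(F)c(F)c([N:5]=[N+:2]=[N-:8])c(F)c1F.CO/[CH:9]=[CH:6]/C`

Study notes on azide plus alkene, for later me. On the alkene, C9 carries a methoxy group through its oxygen and C6 carries a methyl group, each with one hydrogen. On the azide, the end nitrogen N5 carries a benzene ring with five fluorines, N8 at the other end has no substituent, N2 between them bears the formal plus charge and N8 the formal minus charge. The whole thing as drawn: `Fc1c(F)c(F)c([N:5]=[N+:2]=[N-:8])c(F)c1F.CO/[CH:9]=[CH:6]/C>>CO[C@H:9]1[N:8]=[N:2][N:5](c2c(F)c(F)c(F)c(F)c2F)[C@@H:6]1C`.

Reading across the arrow, N5-C6 forms and N8-C9 forms, so two bonds form and one ring closes. C6-C9 drops to a single bond, and N5-N2 drops to a single bond. The new ring holds five atoms: C9, N8, N2, N5 and C6. The methoxy group sits on C9, next to N8; the methyl group sits on C6, next to N5, and the fluorinated ring stays on N5.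

As drawn, from left to right, this step is a 1,3-dipolar cycloaddition of an azide to an alkene.

Open questions for this note. What does the barrier of this one saddle point read when the two molecules start apart? What does it read from the complex they form? How far does the number move when the structures stay fixed and the level of theory changes? And where does the step end?

Convention for these notes: what follows is electronic energy at ωB97M-V/def2-TZVP on geometries from B3LYP-D3(BJ)/def2-SVP in the gas phase, with each barrier counted from the separated molecules, wherever nothing else is named.

Start with the two molecules apart. The climb to the saddle point comes out as a barrier of 20.3 kcal/mol at ωB97M-V/def2-TZVP//B3LYP-D3(BJ)/def2-SVP in the gas phase, in electronic energy, above the separated molecules.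

The two partners also have a minimum where they lie together, at the reactant end of the path, and that minimum is a starting point of its own. Reckoned from there, the same saddle point carries a barrier of 27.8 kcal/mol at ωB97M-V/def2-TZVP//B3LYP-D3(BJ)/def2-SVP in the gas phase, in electronic energy, above the complex of the two partners. Both numbers describe one saddle point.

The distance between the two zeros has a number of its own on the level that produced the geometries. Counted from the complex of the two partners the barrier in electronic energy at B3LYP-D3(BJ)/def2-SVP in the gas phase is 10.5 kcal/mol higher than counted from the separated molecules. The depth of the complex is no sharp number here: in a double-zeta basis close partners borrow each other's basis functions, and that lowers both the complex and the transition state by a few kcal/mol against the separated molecules.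

Now the structures stay put. How does the barrier read as the method changes?

Level after level on the same structures (the saddle point and the minima on both sides, from B3LYP-D3(BJ)/def2-SVP), the barrier in electronic energy above the separated molecules in the gas phase reads 13.4 kcal/mol at B3LYP-D3(BJ)/def2-SVP, 19.1 kcal/mol at B3LYP/6-31G(d), 16.9 kcal/mol at B3LYP-D3(BJ)/def2-TZVP, 17.0 kcal/mol at PBE0-D3(BJ)/def2-TZVP and 20.3 kcal/mol at ωB97M-V/def2-TZVP.

Each of these can be set against the value on the level that produced the geometries. With that reference, from B3LYP-D3(BJ)/def2-SVP to B3LYP/6-31G(d)//B3LYP-D3(BJ)/def2-SVP the barrier, counted from the separated molecules, rises by 5.7 kcal/mol; both barriers are in electronic energy in the gas phase. Next to it, from B3LYP-D3(BJ)/def2-SVP to B3LYP-D3(BJ)/def2-TZVP//B3LYP-D3(BJ)/def2-SVP the barrier, counted from the separated molecules, rises by 3.5 kcal/mol; both barriers are in electronic energy in the gas phase. Then from B3LYP-D3(BJ)/def2-SVP to PBE0-D3(BJ)/def2-TZVP//B3LYP-D3(BJ)/def2-SVP the barrier, counted from the separated molecules, rises by 3.6 kcal/mol; both barriers are in electronic energy in the gas phase.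

Last question, where the step leads. C6 and C9 are ring atoms at this end, each with its own substituent.

The step has a reaction energy of -24.0 kcal/mol at ωB97M-V/def2-TZVP//B3LYP-D3(BJ)/def2-SVP in the gas phase, in electronic energy, between the minima at the two ends of the path.

It also carries a reaction energy of -16.5 kcal/mol at B3LYP-D3(BJ)/def2-SVP in the gas phase, in electronic energy, between the minima at the two ends of the path.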